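I start with the groups. Partner A is `[O-:1][N+:9]#[C:5]C(F)(F)F`, which bears O1, C5 and N9, and partner B is `CN(C)/[CH:7]=[CH:6]/C#N`, which bears C6 and C7. C5 carries the trifluoromethyl group and is bonded to N9, which is bonded to O1. O1 has the formal negative charge, N9 the positive one. On the other molecule, C7 carries the dimethylamino group and C6 the cyano group.

Now the bonds. C5-C7 forms. O1-C6 forms. That closes a five-membered ring in the product. C5-N9 is drawn triple at the start and double in the ring. C7-C6 drops to a single bond.

Which partner gives electrons to which? I look at the frontier orbitals, where the gap from the HOMO of partner B to the LUMO of partner A at B3LYP-D3(BJ)/def2-SVP, 4.9 eV, is smaller than the gap from the HOMO of partner A to the LUMO of partner B at B3LYP-D3(BJ)/def2-SVP, 7.9 eV.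

How close have the reacting ends come at the saddle point? The optimised structure has lengths of 2.13 Å for C5-C7 and 2.26 Å for O1-C6 at the transition state. In the finished ring I find a C5-C7 distance of 1.53 Å at the product end of the path and an O1-C6 distance of 1.45 Å.

How much bonding is there already? For this I need a convention: by bond order is meant the Wiberg bond order in the IAO basis, by charge the IAO charge, at B3LYP-D3(BJ)/def2-SVP. On that count, the bond order of O1-C6 at the transition state, 0.26, is smaller than that of C5-C7, 0.35. As for progress, the two forming bonds have made 33% of their change in bond order on average at the transition state. Where does that place the saddle point between the two ends? In the calculation, the saddle point is early. Is there any stop along the way? As computed, the path has a single stage.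

Now the energies. One statement covers them: what follows is electronic energy at M06-2X/def2-TZVP on geometries from B3LYP-D3(BJ)/def2-SVP in the gas phase wherever nothing else is named, with each barrier counted from the complex of the two partners. What does it cost to bend each molecule into shape? Here the electronic distortion energy of partner B at B3LYP-D3(BJ)/def2-SVP in the gas phase, 8.5 kcal/mol, is smaller than that of partner A, 27.7 kcal/mol. Against that cost stands an electronic interaction energy of -23.8 kcal/mol between the two distorted partners at the transition state at B3LYP-D3(BJ)/def2-SVP in the gas phase. How high is the climb? The calculation finds a barrier in electronic energy above the complex of the two partners at M06-2X/def2-TZVP//B3LYP-D3(BJ)/def2-SVP in the gas phase that comes to 26.7 kcal/mol. Where does the step end? It ends with a -30.0 kcal/mol reaction energy in electronic energy between the minima at the two ends of the path at M06-2X/def2-TZVP//B3LYP-D3(BJ)/def2-SVP in the gas phase.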